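Which groups sit on or next to the reacting atoms in `C[C:11]1=[CH:7][CH2:3][CH:4]=[C:2](Cc2ccccc2)[CH2:9]1>>C[c:11]1[cH:7][cH:3][cH:4][c:2](Cc2ccccc2)[cH:9]1.[H][H]`?

The step drawn here, read from left to right, is a loss of dihydrogen from a cyclohexa-1,4-diene to an arene.

A methyl group stands on C11 and a benzyl group on C2, and these two substituted ring carbons flank C9. C9 is a ring methylene carbon, and H9 is one of its two hydrogens. The other ring methylene carbon is C3, which carries H3 and a second hydrogen. Its neighbours C7 and C4 each bear one hydrogen and no other group. The phenyl ring of the benzyl group is joined to C2 through a methylene carbon, and none of its atoms takes part in the bond changes as drawn.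

How is the ring of `C[C:11]1=[CH:7][CH2:3][CH:4]=[C:2](Cc2ccccc2)[CH2:9]1` laid out? It has six carbons, running C11, C7, C3, C4, C2, C9 and back to C11. The double bonds are C7-C11 and C2-C4. C3 and C9 stand opposite each other, and each separates the two double bonds.

Which bonds to hydrogen change? Two break, H3-C3 and C9-H9, and one forms, H3-H9. One hydrogen leaves from each methylene carbon.

What happens to the carbon skeleton? No carbon-carbon bond breaks or forms. The four ring bonds C3-C7, C3-C4, C11-C9 and C9-C2 are drawn single in the reactant and gain double-bond character. C7-C11 and C2-C4 give up double-bond character.

What is new in the products? `C[c:11]1[cH:7][cH:3][cH:4][c:2](Cc2ccccc2)[cH:9]1` has a new benzene ring, in which C3 and C9 each bear one hydrogen, and `[H][H]` is the dihydrogen released.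

Counted from the reactant at its lowest located minimum: electronic energies, gas phase, geometries from B3LYP-D3(BJ)/def2-SVP throughout. At M06-2X/def2-TZVP this step's barrier is 51.9 kcal/mol, at ωB97M-V/def2-TZVP 51.0 kcal/mol: a move by -0.9 kcal/mol. Over 73 steps of the class, computed alike, that change has a median of -0.7 kcal/mol; its middle eight tenths run from -0.9 kcal/mol to -0.4 kcal/mol: this step lies at the lower edge of that span. What to allow for on a next step of this class computed alike: 0.3 kcal/mol around the barrier at M06-2X/def2-TZVP with the class's median added, as in eight of ten or more of these steps. This step's own sum, 51.2 kcal/mol, misses its barrier at ωB97M-V/def2-TZVP by 0.2 kcal/mol: within the allowance.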